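Question: how does `[H]/N=C(/C)N(O)CO` give up dihydrogen in one step, what does the saddle point look like, and how high is the barrier?

The labelled reaction is `[H]/N=C(/C)N(O)[CH2:9][OH:8]>>[H]/N=C(/C)N(O)[CH:9]=[O:8].[H][H]`. The drawn structures show what surrounds the reacting atoms. C9 is a methylene carbon bonded to the hydroxyl oxygen O8, to two hydrogens, one of them H9, and to a nitrogen. That nitrogen bears a hydroxyl group of its own and is bonded to the carbon of a carbon-nitrogen double bond, which also holds a methyl group. O8 carries H8. Four bonds change. C9-H9 breaks and O8-H8 breaks. H8-H9 forms, and C9-O8 rises to a double bond. The products are the formyl compound `[H]/N=C(/C)N(O)[CH:9]=[O:8]` and `[H][H]`. The four reacting atoms C9, O8, H8 and H9 make up a ring of four atoms at the transition state.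

What would one expect from the structures alone? The forecaster reasoned that losing dihydrogen from a carbinol carbon through a ring of four atoms should be costly. It reasoned that H9 would depart from carbon as a hydride and that H8 would depart from oxygen as a proton, a mismatch that the small ring should handle poorly. The forecaster thought that the lone pair of the neighbouring nitrogen could support the positive character developing on C9, so the barrier was expected to be reduced by this help. On geometry, the forecaster argued that the same lone pair should allow the bond from carbon to H9 to be stretched strongly at the saddle point. It reasoned that the new bond between the two hydrogens would still be somewhat longer than in dihydrogen itself. The forecaster concluded that C9-H9 should be further toward its product value than H8-H9.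

Now the transition state itself. The calculation places H8-H9 at 1.12 Å and C9-H9 at 1.73 Å and O8-H8 at 1.23 Å at the transition state. On the forming bond: the forecast of 0.98 Å for H8-H9 was 0.14 Å too short, which counts as a hit. On the breaking bond at carbon: the forecast of 1.55 Å for C9-H9 was 0.18 Å too short.

How far has each bond come? A word on definitions is needed here: bond orders are Wiberg bond orders in the IAO basis and charges are IAO charges, at B3LYP-D3(BJ)/def2-SVP on the data set's geometries. The calculation finds that C9-H9 has made 68% of its change in bond order at the transition state, and that O8-H8 has made 56% of its change in bond order. For the new bond, H8-H9 has made 32% of its change in bond order. On the carbon-hydrogen and hydrogen-hydrogen pair: the blind forecast that C9-H9 would be further along than H8-H9 at the transition state holds: C9-H9 is further along than H8-H9 at the transition state. The oxygen side can be set against the new bond as well: O8-H8 is further along than H8-H9 at the transition state. Over the whole ring, the three forming and breaking bonds have made 52% of their change in bond order on average at the transition state, and the transition state is central.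

Do the two hydrogens differ in charge, as a hydride and a proton do? The calculation gives -0.28 e on H9 at the transition state and 0.29 e on H8. The heavy atoms of the ring carry 0.29 e on C9 and -0.57 e on O8.

Only the energies remain. Their convention comes before them: barriers are counted from the reactant as the data set optimised it on its own; unless something else is named they are given in electronic energy, in the gas phase, at B3LYP-D3/TZVP. The RGD1 data set reports no path followed from this saddle point at a DFT level; it assigned the saddle point to this reaction with a trained classifier; the energies, at B3LYP-D3/TZVP, are the set's own, and the bond orders and charges are ours, at B3LYP-D3(BJ)/def2-SVP on the set's geometries. For the forward step the calculation gives an 89.4 kcal/mol barrier in electronic energy at B3LYP-D3/TZVP in the gas phase (above the reactant as the data set optimised it on its own). On the barrier: the blind forecast of 76.0 kcal/mol for the barrier in electronic energy at B3LYP-D3/TZVP in the gas phase (above the reactant as the data set optimised it on its own) was 13.4 kcal/mol too low. Setting the two sides next to each other, the calculation gives a reaction energy of 13.7 kcal/mol in electronic energy at B3LYP-D3/TZVP in the gas phase (between the molecules of the two sides, each as the data set optimised it on its own). For the way back, adding dihydrogen to the formyl group, the calculation gives a 75.7 kcal/mol reverse barrier in electronic energy at B3LYP-D3/TZVP in the gas phase (above the separate products, each as the data set optimised it on its own).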